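Let's begin at the reactant end of the path, where no bond has started to change, and read the reaction as drawn: `Cl[C:2]#[N+:6][N-:9]c1ccccc1.Fc1ccc([C:4]#[CH:5])cc1>>Fc1ccc(-[c:4]2[c:2](Cl)[n:6][n:9](-c3ccccc3)[cH:5]2)cc1`. As drawn, from left to right, this step is a 1,3-dipolar cycloaddition of a nitrile imine to an alkyne.

Look at the left-hand molecule. You have a chain of three atoms, C2, N6 and N9. C2 carries the chlorine and shares a triple bond with N6, N6 bears the formal positive charge, and N9 bears the formal negative charge and the phenyl ring. Now the alkyne. C4 carries the fluorinated benzene ring, C5 carries the hydrogen, and C4 and C5 share a triple bond.

On the right-hand side of the arrow, C2 is bonded to C4 and N9 is bonded to C5. Two bonds form, C2-C4 and N9-C5. The ends of the chain, C2 and N9, each meet one carbon of the alkyne. As drawn, the carbon with the chlorine joins the carbon with the fluorinated ring, and the nitrogen with the phenyl ring joins the carbon with the hydrogen. Those links close a five-membered ring: C2, N6, N9, C5, C4, and back to C2. In that ring C2 and C4 are neighbours, N6 stands between C2 and N9, and C5 stands between C4 and N9. The chlorine stays on C2, the phenyl ring stays on N9 and the hydrogen stays on C5.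

That leaves the questions you can only put to the calculation, and two conventions come with its answers. The level is B3LYP-D3(BJ)/def2-SVP in the gas phase, the energies are given in electronic energy and a barrier is counted from the complex of the two partners, unless something else is named. Bond orders are Wiberg bond orders in the IAO basis and charges are IAO charges.

Where on the path does the transition state lie? The transition state lies at 21% of the stretch of the path in which the bonds change. Watch C2-C4 and N9-C5 there. At 21% of the stretch of the path in which the bonds change, the electronic energy at B3LYP-D3(BJ)/def2-SVP in the gas phase is 7.7 kcal/mol above the complex of the two partners, with C2-C4 at 2.38 Å (bond order 0.19), N9-C5 at 2.43 Å (0.17).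

How high is the barrier? The calculation arrives at a barrier that comes to 7.7 kcal/mol in electronic energy above the complex of the two partners at B3LYP-D3(BJ)/def2-SVP in the gas phase. Next to it stands a barrier that comes to 9.0 kcal/mol in electronic energy above the complex of the two partners at ωB97M-V/def2-TZVP//B3LYP-D3(BJ)/def2-SVP in the gas phase.

How far have the two forming bonds come at the transition state? At the transition state the two forming bonds stand, on average, at 14% of their change in bond order; under 40% counts as early and over 60% as late, so it is early; the per cent of the stretch measures something else, the place on the way. Along the path the bonds change in one stage.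

Now follow C2, C4, N9 and C5 along the path. At 76% of the stretch of the path in which the bonds change, the electronic energy at B3LYP-D3(BJ)/def2-SVP in the gas phase is 44.7 kcal/mol below the complex of the two partners, with C2-C4 at 1.62 Å (bond order 1.00), N9-C5 at 1.80 Å (0.89). The path goes on beyond the point at 76% of that stretch: the energy there is still 62.3 kcal/mol above the minimum at the product end of the path. The step has a reaction energy of -107.0 kcal/mol in electronic energy between the minima at the two ends of the path at B3LYP-D3(BJ)/def2-SVP in the gas phase.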